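Question: how high is the barrier for the ring-forming addition of `C=CC(=C)Br` to `O=Cc1cccs1`, and how does the number differ from level to level on one set of optimised geometries?

Answer. Start with the structures as drawn, `Br[C:5]([CH:8]=[CH2:9])=[CH2:6].c1csc([CH:2]=[O:3])c1>>Br[C:5]1=[CH:8][CH2:9][O:3][C@H:2](c2cccs2)[CH2:6]1`. In the diene `Br[C:5]([CH:8]=[CH2:9])=[CH2:6]` the four carbons C6, C5, C8 and C9 form the chain, with methylene ends at C6 and C9. The bromine sits on C5, an inner carbon, next to the C6 end. In the aldehyde `c1csc([CH:2]=[O:3])c1` the carbonyl carbon C2 bears a thiophene ring and one hydrogen, and O3 is the carbonyl oxygen. The product `Br[C:5]1=[CH:8][CH2:9][O:3][C@H:2](c2cccs2)[CH2:6]1` is a ring of six atoms holding one oxygen. To reach it, C6-C2 forms and C9-O3 forms. C6-C5 drops to a single bond, C8-C9 drops to a single bond, and C2-O3 drops to a single bond, while C5-C8 rises to a double bond. The bromine therefore ends on the new ring double bond, and C2 becomes a stereocentre carrying the thiophene ring. At the saddle point the reacting atoms form a ring of six atoms, and its shape is endo.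

All structures, the saddle point and the minima on both sides, were optimised at B3LYP-D3(BJ)/def2-SVP in the gas phase; every other level is a single point on those geometries. The convention comes next: unless something else is named, an energy here is an electronic energy at B3LYP-D3(BJ)/def2-SVP in the gas phase, and a barrier is counted from the separated molecules.

How high is the climb at the geometry's own level, and where does the product lie? The optimised structures yield a 19.7 kcal/mol barrier in electronic energy above the separated molecules at B3LYP-D3(BJ)/def2-SVP in the gas phase. For the two sides the calculation finds a reaction energy in electronic energy between the separate, relaxed molecules of the two sides at B3LYP-D3(BJ)/def2-SVP in the gas phase that comes to -22.3 kcal/mol.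

What does the same functional name give with another basis set and with its dispersion term left out? Here the result is a 30.7 kcal/mol barrier in electronic energy above the separated molecules at B3LYP/6-31G(d)//B3LYP-D3(BJ)/def2-SVP in the gas phase. In electronic energy in the gas phase, the change from B3LYP-D3(BJ)/def2-SVP to B3LYP/6-31G(d)//B3LYP-D3(BJ)/def2-SVP raises the barrier, counted from the separated molecules, by 11.0 kcal/mol.

What follows with the triple-zeta basis set? The single points yield a 24.1 kcal/mol barrier in electronic energy above the separated molecules at B3LYP-D3(BJ)/def2-TZVP//B3LYP-D3(BJ)/def2-SVP in the gas phase. In electronic energy in the gas phase, the change from B3LYP-D3(BJ)/def2-SVP to B3LYP-D3(BJ)/def2-TZVP//B3LYP-D3(BJ)/def2-SVP raises the barrier, counted from the separated molecules, by 4.4 kcal/mol.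

Next come the two levels of the second functional name. One of them has a 21.7 kcal/mol barrier in electronic energy above the separated molecules at M06-2X/6-31G(d)//B3LYP-D3(BJ)/def2-SVP in the gas phase. In electronic energy in the gas phase, the change from B3LYP-D3(BJ)/def2-SVP to M06-2X/6-31G(d)//B3LYP-D3(BJ)/def2-SVP raises the barrier, counted from the separated molecules, by 1.9 kcal/mol. For its partner, in electronic energy in the gas phase, the change from B3LYP-D3(BJ)/def2-SVP to M06-2X/def2-TZVP//B3LYP-D3(BJ)/def2-SVP raises the barrier, counted from the separated molecules, by 5.1 kcal/mol.

One level remains, and for it in electronic energy in the gas phase, the change from B3LYP-D3(BJ)/def2-SVP to ωB97X-D/def2-SVP//B3LYP-D3(BJ)/def2-SVP raises the barrier, counted from the separated molecules, by 3.4 kcal/mol.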